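The forecaster started from these structures and from nothing else: `O=[C:9]1[C@H:3]2[C:6](c3ccccc3)=[CH:11][C@@H:4]([O:7]1)[CH:5]=[C:8]2C(F)(F)F>>O=[C:9]=[O:7].FC(F)(F)[c:8]1[cH:3][c:6](-c2ccccc2)[cH:11][cH:4][cH:5]1`.

As drawn, from left to right, this step is a retro-Diels-Alder loss of carbon dioxide from the bicyclic adduct of a 2-pyrone and an alkyne.

On the left side of the arrow, a six-membered carbon ring runs C3, C6, C11, C4, C5, C8, with double bonds at C6-C11 and C8-C5. C6 bears the phenyl group and C8 bears the trifluoromethyl group. A bridge of two atoms spans the ring from C3 to C4: the carbonyl carbon C9 is bonded to C3, the ring oxygen O7 is bonded to C4, and O7 links back to C9. C3-C9 and C4-O7 break, and C9 leaves with O7 as carbon dioxide. On the right side, the six ring carbons stand in a benzene ring that keeps both groups.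

The forecaster reasoned that the ring should end up as a benzene ring and that a very stable small molecule should leave. It reasoned that the step should therefore release a great deal of energy. The forecaster concluded that the transition state should lie early. The forecaster judged the carbon-oxygen bond to be the weaker and more polarized of the two breaking bonds. It expected allylic character to develop at C4, which should help that bond stretch further. The forecaster thought the carbonyl carbon should be reluctant to let go until the oxygen had partly left. The forecaster concluded that the carbon-oxygen bond should end up the longer of the two. It expected the phenyl and trifluoromethyl groups to lower the barrier relative to the unsubstituted parent.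

Now to the optimised saddle point, which has a single imaginary frequency of 530i cm-1. For the carbon-carbon bond, the path has C3-C9 at 1.55 Å at the reactant end of the path and C3-C9 at 1.72 Å at the transition state. The forecast of 2.10 Å for C3-C9 is 0.38 Å longer than the calculated value. The carbon-oxygen bond on the same path shows C4-O7 at 1.47 Å at the reactant end of the path and C4-O7 at 1.94 Å at the transition state. The forecast of 2.20 Å for C4-O7 is 0.26 Å longer than the calculated value.

Lengths alone leave open how far each bond has gone, so bond orders come next. By bond order is meant the Wiberg bond order in the IAO basis, by charge the IAO charge, at B3LYP-D3(BJ)/def2-SVP. The two breaking bonds carry a bond order of 0.68 for C3-C9 at the transition state and a bond order of 0.44 for C4-O7. In the ring, the two drawn double bonds stand with a bond order of 1.61 for C6-C11 and a bond order of 1.70 for C8-C5. C3-C9 stands at 25% of its change in bond order, and C4-O7 stands at 50% of its change in bond order. The two breaking bonds have made 38% of their change in bond order on average. The blind forecast that the transition state would be early holds: the saddle point is early. Along the path the bonds change in one stage. In the motion across the saddle point, of the stretching of the two breaking bonds in the imaginary mode, C4-O7 makes up 59%.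

That leaves the energies of the step. Unless something else is named, an energy here is an electronic energy with zero-point energy at ωB97M-V/def2-TZVP on geometries from B3LYP-D3(BJ)/def2-SVP in the gas phase, and a barrier is counted from the reactant at its lowest located minimum. Between the two ends of the step stands a reaction energy of -45.9 kcal/mol in electronic energy with zero-point energy between the separate, relaxed molecules of the two sides at ωB97M-V/def2-TZVP//B3LYP-D3(BJ)/def2-SVP in the gas phase. The medium is the next thing a chemist at the hood asks about. Going from the gas phase to the SMD (solvation model based on density) continuum model of acetonitrile at B3LYP-D3(BJ)/def2-SVP, in electronic energy, moves the barrier, counted from the reactant at its lowest located minimum, by 0.5 kcal/mol, which counts as about the same. The last question is the height of the climb, which the calculation gives across several functionals. The barrier in electronic energy with zero-point energy above the reactant at its lowest located minimum in the gas phase, always with the saddle point and the minima on both sides as optimised at B3LYP-D3(BJ)/def2-SVP, comes to 12.3 kcal/mol at B3LYP-D3(BJ)/def2-SVP, 18.4 kcal/mol at M06-2X/6-31G(d), 15.2 kcal/mol at PBE0-D3(BJ)/def2-TZVP, 16.7 kcal/mol at ωB97X-D/def2-TZVP and 17.5 kcal/mol at ωB97M-V/def2-TZVP. The blind forecast of 27.0 kcal/mol for the barrier in electronic energy with zero-point energy above the reactant at its lowest located minimum at ωB97M-V/def2-TZVP//B3LYP-D3(BJ)/def2-SVP in the gas phase lies 9.5 kcal/mol over the calculated value.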